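`Br/[CH:2]=[CH:1]/[CH:7]=[CH2:3].C=CC(=O)[CH:6]=[CH2:4]`

Notes to self on what "the barrier" means for this cycloaddition. The ring where everything happens has six atoms: C2, C1, C7 and C3 from the bromodiene `Br/[CH:2]=[CH:1]/[CH:7]=[CH2:3]`, plus C4 and C6 from one vinyl arm of the dienone `C=CC(=O)[CH:6]=[CH2:4]`. Two bonds form, C3-C4 and C2-C6. Inside the diene, C3-C7 drops to a single bond and C1-C2 drops to a single bond, while C7-C1 rises to a double bond. On the other partner, C4-C6 drops to a single bond. The product `C=CC(=O)[C@H:6]1[CH2:4][CH2:3][CH:7]=[CH:1][C@@H:2]1Br` is a cyclohexene with the bromine on C2 next to the acyl-bearing C6. The saddle point is the exo one, with the diene s-cis.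

One saddle point, then. How high is it, and how does the answer depend on the kind of energy quoted and on the method used for the energy?

Convention for these notes: energies are given in electronic energy at ωB97M-V/def2-TZVP//B3LYP-D3(BJ)/def2-SVP in the gas phase, unless something else is named, and a barrier is counted from the separated molecules. With that fixed, the calculation gives a 14.9 kcal/mol barrier in electronic energy above the separated molecules at ωB97M-V/def2-TZVP//B3LYP-D3(BJ)/def2-SVP in the gas phase.

Now the ladder of energy kinds. The vibrational ground state comes in as the next rung, giving a 16.9 kcal/mol barrier in electronic energy with zero-point energy above the separated molecules at ωB97M-V/def2-TZVP//B3LYP-D3(BJ)/def2-SVP in the gas phase. The enthalpy of activation is the enthalpy of the transition state minus that of the starting molecules, thermal contributions included. Here it comes out as a 16.0 kcal/mol barrier in enthalpy above the separated molecules at ωB97M-V/def2-TZVP//B3LYP-D3(BJ)/def2-SVP in the gas phase. As a shift, going from electronic energy to enthalpy at B3LYP-D3(BJ)/def2-SVP in the gas phase raises the barrier, counted from the separated molecules, by 1.1 kcal/mol. The next rung is the free energy, where the computed value is a 29.8 kcal/mol barrier in free energy (harmonic, 1 atm) above the separated molecules at ωB97M-V/def2-TZVP//B3LYP-D3(BJ)/def2-SVP in the gas phase. Treating the low modes differently, I get a 30.5 kcal/mol barrier in free energy (low modes after Grimme, 1 atm) above the separated molecules at ωB97M-V/def2-TZVP//B3LYP-D3(BJ)/def2-SVP in the gas phase. Changing the standard state leaves a 27.9 kcal/mol barrier in free energy (harmonic, 1 M) above the separated molecules at ωB97M-V/def2-TZVP//B3LYP-D3(BJ)/def2-SVP in the gas phase. Both changes at once lead to a 28.6 kcal/mol barrier in free energy (low modes after Grimme, 1 M) above the separated molecules at ωB97M-V/def2-TZVP//B3LYP-D3(BJ)/def2-SVP in the gas phase.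

What do other methods say on the same geometries? Side by side, the barrier in electronic energy above the separated molecules in the gas phase, always with the saddle point and the minima on both sides as optimised at B3LYP-D3(BJ)/def2-SVP, comes to 7.4 kcal/mol at B3LYP-D3(BJ)/def2-SVP, 13.4 kcal/mol at M06-2X/def2-TZVP, 5.6 kcal/mol at PBE0-D3(BJ)/def2-SVP, 12.1 kcal/mol at ωB97X-D/def2-SVP and 14.9 kcal/mol at ωB97M-V/def2-TZVP. Expressed as shifts: set against B3LYP-D3(BJ)/def2-SVP, M06-2X/def2-TZVP//B3LYP-D3(BJ)/def2-SVP raises the barrier, counted from the separated molecules, by 6.1 kcal/mol, both in electronic energy in the gas phase. Next, set against B3LYP-D3(BJ)/def2-SVP, ωB97X-D/def2-SVP//B3LYP-D3(BJ)/def2-SVP raises the barrier, counted from the separated molecules, by 4.7 kcal/mol, both in electronic energy in the gas phase. Finally, set against B3LYP-D3(BJ)/def2-SVP, PBE0-D3(BJ)/def2-SVP//B3LYP-D3(BJ)/def2-SVP lowers the barrier, counted from the separated molecules, by 1.8 kcal/mol, both in electronic energy in the gas phase.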